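As drawn in `C[CH3:2].O=[C:4](O)[OH:1]>>C[CH2:2][C:4](=O)O.[OH2:1]`, a methyl group sits next to C2, which also bears H2 and two further hydrogens, while C4 bears a doubly bonded oxygen, a hydroxyl group and the hydroxyl oxygen O1. The bonds that change in this step: a carbon-carbon bond forms, a hydrogen-oxygen bond forms, a carbon-hydrogen bond breaks and a carbon-oxygen bond breaks; the members of its class, steps that start from two molecules, drawn from a public data set and recomputed here, share this pattern. The class takes in which changing bonds share an atom and leaves out all else in a structure; in size the members go up to 10 non-hydrogen atoms. One reactant is ethane, two methyl groups joined by a single carbon-carbon bond, and C2 is one of its two equivalent carbons. The other is carbonic acid, one carbon with three oxygens around it and no carbon neighbour; C4 is that carbon, and O1 is one of its two hydroxyl oxygens, with a hydrogen of its own. Neither molecule carries a ring or a formal charge. C2-H2 breaks and H2 passes to O1, where H2-O1 forms. C4-O1 breaks, and O1 leaves C4 as the oxygen of water, bearing H2 and its original hydrogen. C2-C4 forms in the same step. At the saddle point C2, H2, O1 and C4 make up a ring of four atoms. The new molecule is propanoic acid: C2 now bears the methyl group, two hydrogens and C4, and C4 now bears C2, the doubly bonded oxygen and one hydroxyl group. The geometries come from B3LYP-D3(BJ)/def2-SVP; the barriers, electronic energies in the gas phase, count from the separated molecules. At B3LYP-D3(BJ)/def2-SVP this step's barrier is 81.0 kcal/mol, at ωB97M-V/def2-TZVP 85.1 kcal/mol: a move by +4.1 kcal/mol. For that change the class's median is +6.3 kcal/mol over 72 steps computed alike; eight of ten lie between +4.5 kcal/mol and +8.4 kcal/mol; this step lies under the lower end of that span. The barrier at ωB97M-V/def2-TZVP of a next step computed alike is estimated by its barrier at B3LYP-D3(BJ)/def2-SVP with the class's median added, give or take 2.1 kcal/mol: it held in eight of ten or more of these steps. This step's own barriers, 81.0 kcal/mol at B3LYP-D3(BJ)/def2-SVP and 85.1 kcal/mol at ωB97M-V/def2-TZVP, differ by 4.1 kcal/mol; with the median added the sum reads 87.3 kcal/mol and misses by 2.2 kcal/mol: outside the allowance. The 72 steps counted include this step.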